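`C[C:6]1=[C:5](Oc2ccccc2)[C@H:7]2CC[C@@H:2]1[C:8]2=[O:3]`

The bonds to account for are C7-C8 and C2-C8, in the reaction as drawn: `C[C:6]1=[C:5](Oc2ccccc2)[C@H:7]2CC[C@@H:2]1[C:8]2=[O:3]>>C[C:6]1=[CH:2]CC[CH:7]=[C:5]1Oc1ccccc1.[C-:8]#[O+:3]`. The step drawn here, read from left to right, is a cheletropic loss of carbon monoxide from a cyclic ketone to a diene.

The reactant is a bridged bicyclic ketone. C7 and C2 are its two bridgeheads, each bearing one hydrogen and each drawn as a stereocentre. Three bridges join them: the carbonyl carbon C8 on its own, a chain of two methylene groups, and the alkene pair C5 and C6, with C5 bonded to C7 and C6 bonded to C2. C5 carries a phenoxy group through its oxygen, and C6 carries a methyl group.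

C7-C8 and C2-C8 both break in this one drawn step, and C8 departs with O3 as carbon monoxide. C8-O3 is drawn as a double bond in the ketone and as a triple bond in the departing molecule, with a formal negative charge on C8 and a formal positive charge on O3. In the six-membered ring that remains, C7-C5 rises to a double bond, C6-C2 rises to a double bond, and C5-C6 drops to a single bond. C7 and C2 are the termini of the diene, and the product as drawn has no stereocentre.

Every structure stays as optimised in the gas phase; a solvent model changes the energy alone; every barrier is taken from the reactant at its lowest located minimum; barriers are told in electronic energy, at B3LYP-D3(BJ)/def2-SVP. This step's barrier is 33.8 kcal/mol in the gas phase and 35.7 kcal/mol in a conductor-like polarizable continuum model of acetonitrile: a change of +1.9 kcal/mol. With 453 steps of this class counted, the same change of medium shifts the barrier by +1.9 kcal/mol in the median, and by +1.0 kcal/mol to +2.4 kcal/mol in eight of ten; this step is one of the counted; it lies within that span. When a further step of the class is taken up, the estimate of the barrier in the conductor-like model of acetonitrile is the value in the gas phase plus 1.9 kcal/mol, in most cases within 0.9 kcal/mol (so far does the span reach from its median); the margin is as wide as the shift scatters in the class and says nothing of a model's accuracy. For the step at hand, 33.8 kcal/mol plus 1.9 kcal/mol gives 35.7 kcal/mol, the very value computed in the conductor-like model of acetonitrile, to the tenth; had nothing been added, 1.9 kcal/mol would lie between the two.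

How often such an estimate holds was counted on some computed cases of the class; for further cases it may hold less often.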